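`C=CC[N:9]=[N+:4]=[N-:7].C[C:6]#[CH:5]>>C=CC[n:9]1[n:4][n:7][cH:5][c:6]1C`

`CC(C)[N:9]=[N+:4]=[N-:7].C[C:6]#[CH:5]>>CC(C)[n:9]1[n:4][n:7][cH:5][c:6]1C`

One class holds both reactions shown: taken from left to right as drawn, either one is a 1,3-dipolar cycloaddition of an azide to an alkyne.

The single change between the two structures is the group on N9: an allyl group in the allyl member, an isopropyl group in the isopropyl member. The left-hand side of each reaction holds two separate molecules: an azide with the chain N9, N4, N7, and an alkyne whose triple bond joins C5 to C6, with a methyl group on C6. The right-hand side holds one molecule, with a five-membered ring of N9, N4, N7, C5 and C6. Two bonds are new there, N9-C6 and N7-C5. None of the bonds drawn on the left-hand side is gone: the triple bond C6-C5 and the double bonds N9-N4 and N4-N7 all stand on the right-hand side as ring bonds. The changed group is bonded directly to N9 on both sides, at the end of the azide chain on the left and on a ring atom on the right, and N9 is itself an atom whose bonds change.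

Neither the kind of energy nor the medium changes: each number is an electronic reaction energy in the gas phase; one definition serves both members: right-hand side less left-hand side, taken between the separate, relaxed molecules of the two sides; reaction energies are ranked with their signs, the more negative being the lower, and not ranked at 1.0 kcal/mol or less apart; structures are not part of the comparison: reactants and products are those optimised at B3LYP-D3(BJ)/def2-SVP for both levels.

The allyl member has a reaction energy of -75.1 kcal/mol at B3LYP-D3(BJ)/def2-SVP, the isopropyl member one of -73.9 kcal/mol: a difference of 1.2 kcal/mol, and the allyl member lies lower.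

The allyl member's reaction energy at B3LYP-D3(BJ)/def2-TZVP amounts to -66.9 kcal/mol, the isopropyl member's to -65.8 kcal/mol; the difference comes to 1.1 kcal/mol, and the lower value belongs to the allyl member.

Run the isopropyl member's reaction forwards and the allyl member's backwards, on paper: the energy of that exchange is the isopropyl member's reaction energy less the allyl member's.

The shifts from B3LYP-D3(BJ)/def2-SVP to B3LYP-D3(BJ)/def2-TZVP are +8.2 kcal/mol (the allyl member) and +8.1 kcal/mol (the isopropyl member); with its sign, the difference is +1.2 kcal/mol before and +1.1 kcal/mol after the change, 0.1 kcal/mol apart.

The count for this class covers 420 pairs built from 327 reactions: a pair's difference changes by a median of 0.5 kcal/mol, against 8.3 kcal/mol for a reaction energy alone, both as sizes; in eight pairs out of ten the change is 0.9 kcal/mol or less; for the 264 pairs that can be ranked at B3LYP-D3(BJ)/def2-SVP, the ranking at B3LYP-D3(BJ)/def2-TZVP is the same in 236, reversed in none and too close to call in 28; that count includes this pair.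

Given a further pair from this class, the difference at B3LYP-D3(BJ)/def2-SVP serves as the estimate at B3LYP-D3(BJ)/def2-TZVP, to within 0.9 kcal/mol eight times out of ten; of the 264 ranked pairs the ranking survives in 236; the 0.5 kcal/mol of a difference compares with 8.3 kcal/mol for a reaction energy on its own: at least double; whether either level is right in itself, these counts do not say.

Carried over unchanged, this pair's difference would be off by 0.1 kcal/mol, within the 0.9 kcal/mol allowed; the allyl member stays the lower member, at B3LYP-D3(BJ)/def2-SVP and at B3LYP-D3(BJ)/def2-TZVP.

How often such an estimate holds was counted on some computed cases of the class; for further cases it may hold less often.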